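The bonds to be made and broken stand in `C[N:9](O)[CH2:7][N:2](C)[CH2:6]C>>C[N:2]=[CH2:7].C[N:9](O)[CH2:6]C`: C6-N9 forms, while C6-N2 and C7-N9 break. In this step a carbon-nitrogen bond forms, two carbon-nitrogen bonds break and a carbon-nitrogen single bond becomes a double bond; the steps of its class, steps that start from one molecule, taken from a public data set and computed anew, all share this pattern of bonds between the same elements. In the steps of one class the same bonds change and the same ones share an atom; the members have at most 10 non-hydrogen atoms.

What is the starting molecule? It is a neutral open chain, drawn with single bonds throughout. At its centre stands the methylene carbon C7, bonded to two nitrogens, N2 and N9.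

What sits on those two nitrogens? N9 bears a methyl group and a hydroxyl group beside C7. N2 is a tertiary amine nitrogen: beside C7 it bears a methyl group and an ethyl group, attached through the methylene carbon C6.

Which group changes its nitrogen? It is the ethyl group: C6 stands on N2 in the reactant and on N9 in a product. C7 loses its bond to N9, and C7-N2 rises to a double bond.

What comes apart? The one molecule gives two. One is the imine `[CH2:7]=[N:2]C`, in which the new double bond joins the methylene end C7 to N2, and N2 bears its methyl group. The other is the hydroxylamine `C[CH2:6][N:9](C)O`, in which the new bond C6-N9 gives N9 an ethyl group beside its methyl and hydroxyl groups.

What shape do the reacting atoms take between these structures? At the saddle point C6, N2, C7 and N9 form a ring of four atoms.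

In this class one molecule passes through the saddle point; its barriers here are measured from the minimum at the reactant end of the path, at B3LYP-D3(BJ)/def2-SVP, on that level's own geometries and harmonic frequencies, the gas ideal at 1 atm, 298.15 K. From electronic to Gibbs free energy a barrier adds three changes: zero-point energy, thermal enthalpy, and entropy times minus the temperature. For this step the calculation gives 85.9 kcal/mol in electronic energy and 82.3 kcal/mol in free energy: its correction is -3.6 kcal/mol. -0.1 kcal/mol is the entropy term by itself: translation and nearly all rotation of the single molecule carry through to the saddle point unchanged. 156 steps of the class are counted: their median correction is -1.9 kcal/mol, and four of five run from -3.6 kcal/mol to -0.6 kcal/mol; this step's correction lies at the lower end of that range. A margin of 1.7 kcal/mol around the electronic barrier less 1.9 kcal/mol took in at least four in five of these steps: keep it for a further step. Applied here the rule yields 84.0 kcal/mol, the calculation 82.3 kcal/mol; that leaves 1.7 kcal/mol, which is inside the margin.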